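`c1ccc(-c2cccc[n:5]2)cc1.C[C:6](=[O:2])[O:3][OH:8]`

Which molecules stand on the two sides of this step, which bonds between its named atoms are new or gone, and where does the step stand in its class?

The ring carbon beside the reacting nitrogen N5 bears a phenyl group, and the reacting oxygen O8 carries H8 and is bonded to O3 of the peracid, whose carbon C6 bears a methyl group: `c1ccc(-c2cccc[n:5]2)cc1.C[C:6](=[O:2])[O:3][OH:8]>>c1ccc(-c2cccc[n+:5]2[O-:8])cc1.C[C:6]([OH:2])=[O:3]`. The step drawn here, read from left to right, is an oxidation of a pyridine at nitrogen to its N-oxide by a peracid.

The left side holds two molecules. `c1ccc(-c2cccc[n:5]2)cc1` is phenylpyridine, with N5 as its one ring nitrogen, uncharged and bonded to its two ring neighbours alone. `C[C:6](=[O:2])[O:3][OH:8]` is peracetic acid, in which C6 holds O2 by a double bond and O3 by a single bond.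

The right side also holds two molecules. `[O-:8][n+:5]1ccccc1-c1ccccc1` is the oxidised phenylpyridine, with a formal positive charge on N5 and a formal negative charge on O8. `C[C:6](=[O:3])[OH:2]` is acetic acid, with the hydroxyl oxygen O2 and the carbonyl oxygen O3 on C6.

Two bonds form: N5-O8 and H8-O2. Two bonds break: O8-H8 and O8-O3. O8 passes from O3 to N5, and H8 passes from O8 to O2. C6-O2 drops to a single bond, and O3-C6 rises to a double bond.

The energies are electronic, in the gas phase; reaction energies are differences between the separate, relaxed molecules of the two sides; both levels are run on one set of geometries, from B3LYP-D3(BJ)/def2-SVP. For this step the calculation gives a reaction energy of -23.6 kcal/mol at B3LYP-D3(BJ)/def2-SVP and of -19.8 kcal/mol at ωB97M-V/def2-TZVP, a shift of +3.8 kcal/mol. In this class, with 58 steps counted, the shift has a median of +4.1 kcal/mol, eight of ten from +3.8 kcal/mol to +5.0 kcal/mol; this step is among those counted and lies at the lower end of that span. With a further step of this class in hand, the reaction energy at ωB97M-V/def2-TZVP is estimated as the one at B3LYP-D3(BJ)/def2-SVP plus 4.1 kcal/mol, usually to within 0.9 kcal/mol, that span's farthest reach from its median; the margin is on the shift between the two levels alone, not on how accurate either level is. For this step the rule yields -23.6 kcal/mol plus 4.1 kcal/mol, that is -19.5 kcal/mol; the calculation at ωB97M-V/def2-TZVP has -19.8 kcal/mol, 0.3 kcal/mol away, inside the margin.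

How often such an estimate holds was counted on some computed cases of the class; for further cases it may hold less often.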